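Seeing `CC(=O)OC(=O)OO`, the forecaster thought first of a shift of the acetyl carbon from one oxygen to another, with carbon dioxide expected as the fragment that leaves.

What do the drawn structures say? In the reactant `C[C:9](=O)[O:8][C:5](=O)[O:1]O`, C9 is bonded to O8, O8 to C5, and C5 to the peroxide oxygen O1. In the products `C[C:9](=O)[O:1]O` and `O=[C:5]=[O:8]`, C9 is bonded to O1. C9-O1 forms, while C9-O8 breaks and C5-O1 breaks. The reacting atoms C9, O8, C5 and O1 make a ring of four atoms at the transition state.

How high should the barrier be? The forecaster reasoned that a four-centre arrangement would force the electron shifts into a tight cycle and would make the step costly. It reasoned further that O1 should attack C9 readily and that the departing neutral molecule should be very stable. The forecaster judged that O8 would leave well once C5 began to gain its second double bond. The forecaster concluded that these helps would keep the barrier beneath the cost of splitting the peroxide bond homolytically.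

Where should the transition state lie? The forecaster pictured it as central. It expected C9 to have both its old and its new oxygen bond stretched. C5-O1 was expected to be lengthened beyond a normal single bond without being broken, and the forecaster guessed that the forming C9-O1 contact would be somewhat the longer of the two.

The RGD1 data set reports no path followed from this saddle point at a DFT level; it assigned the saddle point to this reaction with a trained classifier. The saddle point and the energies are the set's: electronic energies at B3LYP-D3/TZVP in the gas phase, each side as the set optimised it, each molecule on its own. Ours, at B3LYP-D3(BJ)/def2-SVP on the set's geometries, are the bond orders (Wiberg, IAO basis) and the IAO charges.

What are the distances in the four-membered ring? The optimised saddle point has a C9-O1 distance of 1.86 Å at the transition state. For the new bond, the forecast of 1.90 Å for C9-O1 is 0.04 Å longer than the calculated value and counts as a hit. The bond from C5 to the peroxide oxygen comes next: the same structure shows a C5-O1 distance of 1.62 Å. The forecast of 1.85 Å for C5-O1 is 0.23 Å longer than the calculated value. The third changing bond is the one from C9 to O8, and C9-O8 at the transition state, 1.90 Å, is longer than C9-O1, 1.86 Å.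

How far has each bond changed at the saddle point? By bond order, C9-O1 stands at 35% of its change in bond order at the transition state, and C9-O8 stands at 66% of its change in bond order. C5-O1 stands at 43% of its change in bond order. Of the two bonds at C9: at the transition state, C9-O1 is less advanced than C9-O8. The fourth edge of the ring appears as C5-O8 with a bond order of 1.40 at the transition state. Over the set, the three forming and breaking bonds have made 48% of their change in bond order on average. On the position of the saddle point, the blind forecast that the transition state would be central holds: this is a central transition state.

What do the energies look like? The two products give a reaction energy that comes to -20.3 kcal/mol. The way back has a reverse barrier of 50.2 kcal/mol above the separate products. In the forward direction the calculation finds a 29.9 kcal/mol barrier above the reactant. Here the blind forecast of 38.0 kcal/mol for the barrier lies 8.1 kcal/mol over the calculated value.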